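`CC(=O)/[CH:4]=[N+:5](/C)[O-:7].COC(=O)CC[C:3]#[CH:1]>>COC(=O)CC[C:3]1=[CH:1][C@H:4](C(C)=O)[N:5](C)[O:7]1`

`CC(=O)/[CH:4]=[N+:5](/C)[O-:7].C1COC(C[C:3]#[CH:1])O1>>CC(=O)[C@H:4]1[N:5](C)[O:7][C:3](CC2OCCO2)=[CH:1]1`

One class holds both reactions shown: taken from left to right as drawn, either one is a 1,3-dipolar cycloaddition of a nitrone to an alkyne.

One group separates the two structures: the (methoxycarbonyl)methyl member carries a methylene bearing a methyl ester, and the 1,3-dioxolan-2-yl member carries at that position a five-membered ring with two oxygens, attached through the carbon that lies between them. On the left-hand side of each reaction stand two molecules. The nitrone has C4 doubly bonded to N5, with an acetyl group and a hydrogen on C4, and a methyl group and O7 on N5; N5 bears the positive formal charge and O7 the negative one. The terminal alkyne has C1 triply bonded to C3, with a hydrogen on C1. On the right-hand side of each reaction stands one molecule, a five-membered ring of C1, C3, O7, N5 and C4 with no formal charges. Two bonds form, C4-C1 and O7-C3, and these are the bonds that the right-hand side has and the left-hand side has not. C4-N5 drops to a single bond. C1-C3, a triple bond on the left, is a double bond on the right. No connection between atoms is gone. In both members a methylene carbon links the changed group to C3, so the group stands one atom away from an atom whose bonds change. On the left-hand side C3 is an alkyne carbon, and on the right-hand side it is the ring carbon bonded to O7 and doubly bonded to C1, with the changed group at that same one-atom remove.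

Reaction energies are ranked with their signs, the more negative being the lower, and not ranked at 1.0 kcal/mol or less apart; only the level changes; the reaction energies stay electronic and in the gas phase; reactants and products keep the structures optimised at B3LYP-D3(BJ)/def2-SVP, at whichever level their energy is computed; both reaction energies are defined alike: the difference between the separate, relaxed molecules of the two sides, with the left-hand side subtracted.

The (methoxycarbonyl)methyl member's reaction energy at B3LYP/def2-SVP amounts to -40.0 kcal/mol, the 1,3-dioxolan-2-yl member's to -43.0 kcal/mol; the 1,3-dioxolan-2-yl member's reaction energy is the lower of the two, by 3.0 kcal/mol.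

The (methoxycarbonyl)methyl member has a reaction energy of -50.7 kcal/mol at B3LYP-D3(BJ)/def2-SVP, the 1,3-dioxolan-2-yl member one of -49.9 kcal/mol; neither is named as the lower, since 0.8 kcal/mol is too close to call.

The 1,3-dioxolan-2-yl member's reaction energy less the (methoxycarbonyl)methyl member's equals the energy of an exchange on paper, in which the 1,3-dioxolan-2-yl member's reaction runs forwards and the (methoxycarbonyl)methyl member's backwards.

The step from B3LYP/def2-SVP to B3LYP-D3(BJ)/def2-SVP changes the reaction energy of the (methoxycarbonyl)methyl member by -10.7 kcal/mol and that of the 1,3-dioxolan-2-yl member by -6.9 kcal/mol; the difference between the two changes by 3.8 kcal/mol, from -3.0 kcal/mol to +0.8 kcal/mol.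

For this class the count runs over 482 pairs, which draw on 461 reactions: 0.6 kcal/mol is the median size of a difference's change, 6.6 kcal/mol that of a reaction energy's shift; in eight pairs out of ten the change is 1.2 kcal/mol or less; a lower member can be named at B3LYP/def2-SVP in 345 pairs: at B3LYP-D3(BJ)/def2-SVP the same member is lower in 291, the other in 1, and the call is too close in 53; the pairs counted for the class include this pair.

Looking ahead to the next pair of this class, no correction is applied: the difference at B3LYP/def2-SVP is taken over at B3LYP-D3(BJ)/def2-SVP, and eight times out of ten that misses by 1.2 kcal/mol or less; the lower member stays the lower in 291 of 345 pairs that can be ranked; for a single reaction energy the median shift is 6.6 kcal/mol: at least twice a difference's 0.6 kcal/mol; the counts compare one setting with the other and give no verdict on either level.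

This pair: a change of 3.8 kcal/mol in the difference, outside the 1.2 kcal/mol that covers eight pairs in ten; the 1,3-dioxolan-2-yl member lies lower at B3LYP/def2-SVP, while at B3LYP-D3(BJ)/def2-SVP no lower member can be named.

How often such an estimate holds was counted on some computed cases of the class; for further cases it may hold less often.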